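Which bonds have to be made and broken, and between which labelled atoms, in `C[CH:2]1[CH2:3][O:7][CH:9]1N>>C/[CH:2]=[CH:9]/N.[O:7]=[CH2:3]`, and what barrier does this step carry?

In this step a carbon-carbon bond breaks, a carbon-oxygen bond breaks, a carbon-carbon single bond becomes a double bond and a carbon-oxygen single bond becomes a double bond; the steps of its class, steps that start from one molecule, taken from two public data sets and computed anew, all share this pattern of bonds between the same elements. Membership goes by the changing bonds and by which of them share an atom, not by what else the molecule bears; the largest member has 9 non-hydrogen atoms.

The bonds to break are C2-C3 and C9-O7, and they stand opposite each other in the ring of the reactant. The other two ring bonds change as well: C9-C2 rises to a double bond, and C3-O7 rises to a double bond. The reactant is a substituted oxetane, a saturated ring of four atoms that runs C2, C3, O7, C9 and back to C2. C2 carries a methyl group and one hydrogen. C3 is a methylene carbon. O7 is the one ring heteroatom, and C9 carries an amino group and one hydrogen, which gives C9 both an oxygen and a nitrogen as neighbours. At the saddle point, the reacting atoms C2, C3, O7 and C9 form a ring of four atoms. The step yields two molecules. One is an enamine whose new double bond bears the methyl group at C2 and the amino group at C9, drawn trans to each other. The other is formaldehyde, in which C3 is the carbonyl carbon and O7 the carbonyl oxygen.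

Both barriers count from the minimum at the reactant end of the path, at B3LYP-D3(BJ)/def2-SVP in the gas phase, with geometries and harmonic frequencies of that level; in this class one molecule passes through the saddle point. No vibration is ever at rest; what all of them keep at absolute zero is the zero-point energy, and its change enters the barrier. -2.9 kcal/mol: that is the correction of this step, whose barrier is 43.8 kcal/mol in electronic energy and 40.9 kcal/mol with zero-point energy. 90 steps counted for the class: a median correction of -3.1 kcal/mol, four in five between -4.0 kcal/mol and -2.4 kcal/mol; this step's correction lies inside that range. With 3.1 kcal/mol taken off, the electronic barrier met the barrier with zero-point energy within 0.9 kcal/mol in at least four of five counted steps; the same serves for a further step of the class. What the median correction gives here, 40.7 kcal/mol, misses the computed 40.9 kcal/mol by 0.2 kcal/mol: inside the margin.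

How often such an estimate holds was counted on some computed cases of the class; for further cases it may hold less often.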